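The first reaction is `C[C:13](O)=[O:8].C[C:9](C)=[CH2:12]>>C[C@@:13]1(O)[O:8][CH2:12][C:9]1(C)C`, and the second reaction is `O[C:2]1([OH:4])CC[CH2:3]1.N=[C:6]=[NH:14]>>[H]/N=[C:6](/[NH2:14])[CH2:3]CC[C:2](O)=[O:4]`. Between the addition of acetic acid across the double bond of isobutene and the opening of a cyclobutanediol by carbodiimide, which has the higher electronic barrier, and how far apart do the two stand in free energy?

Acetic acid, `C[C:13](O)=[O:8]`, is a methyl group on a carboxylic acid carbon, C13, which holds a hydroxyl group and the doubly bonded oxygen O8. Isobutene, `C[C:9](C)=[CH2:12]`, carries two methyl groups on C9, and C9 is doubly bonded to the methylene end C12. The reacting bonds are the carbon-oxygen double bond of the acid and the carbon-carbon double bond of the alkene. Across them, C13-C9 forms and O8-C12 forms. C9-C12 drops to a single bond, and C13-O8 drops to a single bond. The hydroxyl group and every methyl group stay where they are. The product, `C[C:9]1(C)[CH2:12][O:8][C@@:13]1(C)O`, is a ring of four atoms, with C13, O8, C12 and C9 in that sequence around it. C13 now bears a methyl group, the hydroxyl group, O8 and C9, and the drawing gives it a defined configuration. C9 keeps both methyl groups, and C12 remains a methylene group, now bound to O8. What stands at the end that was absent at the start is a cyclic ether, and neither of the two original double bonds remains. At the transition state of the first reaction the reacting atoms form a ring of four atoms.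

The second reaction starts from a cyclobutane, `O[C:2]1([OH:4])CC[CH2:3]1`, whose ring carbon C2 holds two hydroxyl groups; O4 and its hydrogen H4 make up one of them. C3 is a ring methylene group bonded to C2, and the ring closes through two further methylene groups. The partner is carbodiimide, `N=[C:6]=[NH:14]`, whose central carbon C6 is doubly bonded to two nitrogens, one of them N14, each nitrogen carrying a hydrogen. C3-C6 forms and N14-H4 forms. C3-C2 breaks and O4-H4 breaks. C2-O4 rises to a double bond, and C6-N14 drops to a single bond. The product, `[H]/N=[C:6](/[NH2:14])[CH2:3]CC[C:2](=[O:4])O`, is an open chain of five carbons: C6, C3, two methylene groups and C2. At one end C2 is now a carboxylic acid carbon, holding the remaining hydroxyl group and the doubly bonded O4. At the other end C6 is an amidine carbon, with one nitrogen still doubly bonded and N14 now an amino group that holds the former H4. The ring of four carbons is gone. At the transition state of the second reaction the reacting atoms form a ring of six atoms.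

Laid beside each other, the two drawings run in opposite directions: the first reaction closes a four-membered ring and the second opens one. A carboxylic acid group is what the first reaction starts from and gives up, and a carboxylic acid group is what the second reaction ends with. In each reaction one new carbon-carbon bond appears, and in each a double bond between carbon and a heteroatom becomes a single bond. Four bonds change in the first reaction and six in the second. Nitrogen appears in the second reaction alone, and an alkene in the first alone. Each product keeps every atom of its starting materials.

Taken as a pair, in the second reaction a hydrogen is among the atoms whose bonds form or break, in the first reaction none is; both start from two molecules and end as one; the two are paired because their electronic barriers lie within 5.0 kcal/mol, their heavy atoms within three, they share no molecule and are not of one class.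

The level is ωB97M-V/def2-TZVP on geometries from B3LYP-D3(BJ)/def2-SVP in the gas phase throughout; each barrier is counted from the separated molecules. Temperature 298.15 K; zero-point and thermal terms from a frequency calculation at B3LYP-D3(BJ)/def2-SVP.

From electronic energy to free energy, the first reaction's barrier in kcal/mol reads 65.3 (electronic energy), 66.1 (zero-point energy added), 65.2 (enthalpy), 79.1 (free energy, harmonic, 1 atm), 77.2 (free energy, low modes after Grimme, 1 M).

The second reaction's barrier in kcal/mol: electronic energy 68.7; with zero-point energy 67.5; enthalpy 67.1; free energy (harmonic, 1 atm) 78.3; free energy (low modes after Grimme, 1 M) 76.7.

At 298.15 K a move of the standard state from 1 atm to 1 M takes 1.9 kcal/mol (RT ln 24.46) off both free-energy barriers: two molecules become one saddle point in each reaction. The low modes' treatment after Grimme moves the first reaction's barrier by about -0.1 and the second's by about +0.3 kcal/mol in the last step, apart from the standard state.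

In electronic energy the second reaction's barrier is the higher by 3.4 kcal/mol; in free energy (low modes after Grimme, 1 M) the two lie within 1.0 kcal/mol of each other: the gap has closed to within that mark. Step by step, the first reaction's barrier less the second's changes by +2.0 with zero-point energy, by -0.5 on the way to enthalpy, by +2.7 on the way to free energy and by -0.3 kcal/mol in the last step: together +3.9 kcal/mol, from -3.4 kcal/mol in electronic energy to +0.5 kcal/mol in free energy (low modes after Grimme, 1 M); a plus raises the first reaction's barrier against the second's. No other step moves the gap as far as the step to free energy does; among pairs of this kind (a hydrogen at the changing bonds in one reaction alone; both from two molecules to one) chosen as this one is, computed alike, in which one step leads at all, it is that step in 42 of every 100. Going from enthalpy to free energy (harmonic, 1 atm) moves the first reaction's barrier by +13.9 and the second reaction's by +11.2 kcal/mol: the first reaction's step is the higher by 2.7 kcal/mol. Of the first reaction's step of +13.9 kcal/mol from enthalpy to free energy (harmonic, 1 atm), translation gives +10.7, rotation +5.6, the vibrations -2.4 kcal/mol. Of the second reaction's step of +11.2 kcal/mol from enthalpy to free energy (harmonic, 1 atm), translation gives +10.7, rotation +4.5, the vibrations -4.0 kcal/mol. 1.6 kcal/mol from the vibrations and, the same way, 1.1 kcal/mol from the motion of whole molecules (translation and rotation) make up the gap between the two steps; the larger of the two differences comes from the vibrations in 17 of 100 pairs of this kind in which this step leads. The zero-point step is the lower where a hydrogen is among the atoms whose bonds form or break, as in 67 of 100 pairs of this kind; here every pair of the kind is counted, whichever step leads, and only the two zero-point steps are compared.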